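Read from `COC[C:5](c1ccc(OC)cc1)=[O+:4][BH3-:6]>>COC[C@H:5](c1ccc(OC)cc1)[O:4][BH2:6]`, the bond to be made is H6-C5 and the bond to be broken is B6-H6. As drawn, from left to right, this step is a hydride shift from boron to carbon in the Lewis adduct of a borane and a carbonyl compound. On the left stands a single molecule, an adduct with a formal positive charge on O4 and a formal negative charge on B6, neutral overall. B6 is bonded to O4 and to three hydrogens, one of which is H6. O4 is joined to C5 by a double bond, and C5 bears two carbon substituents: a methoxymethyl group, attached through its methylene carbon, and a benzene ring with a methoxy group para to C5. On the right stands a single molecule with no formal charges, in which O4 links C5 to a boron with two hydrogens. B6 has three bonds in this structure and O4 has two. C5-O4 drops to a single bond. With H6 attached, C5 carries four different substituents: hydrogen, oxygen, the methoxymethyl group and the aryl ring. The product is drawn as one enantiomer, with a stereocentre at C5 that the reactant lacks. All energies are electronic energies in the gas phase; both levels are run on one set of geometries, from B3LYP-D3(BJ)/def2-SVP; a reaction energy is the difference between the reactant and the product, each at its lowest located minimum. This step's reaction energy reads -28.5 kcal/mol at B3LYP-D3(BJ)/def2-SVP and -28.7 kcal/mol at B3LYP-D3(BJ)/def2-TZVP; the shift is -0.2 kcal/mol. Within the class, over 253 counted steps, the shift has a median of +1.1 kcal/mol, eight of ten from +0.3 kcal/mol to +1.5 kcal/mol; among those counted, this step lies under that span. On a further step of the class, the estimate of the reaction energy at B3LYP-D3(BJ)/def2-TZVP is the value at B3LYP-D3(BJ)/def2-SVP plus 1.1 kcal/mol, give or take 0.8 kcal/mol (how far that span reaches from its median); such a margin covers the move from one level to the other and says nothing of the error left at the second. Applied to this step, the rule turns -28.5 kcal/mol into -27.4 kcal/mol (plus 1.1 kcal/mol); at B3LYP-D3(BJ)/def2-TZVP the calculation gives -28.7 kcal/mol; the two values lie 1.3 kcal/mol apart, outside the margin.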